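Read the drawing for what sits around the reacting atoms: `[CH:5](CN(c1c(Cl)cc(c[c:7]1)F)C(C1CCN(c2ncnc3c2c(c(C)s3)C)CC1)=O)=[CH2:3]>>Clc1c2N(C(C3CCN(CC3)c3c4c(c(C)sc4ncn3)C)=O)C[CH:5][CH2:3][c:7]2cc(c1)F`. C7 is the radical carbon of the aryl ring, and its neighbour in the ring bears the amide nitrogen. Chlorine sits on the other carbon flanking that nitrogen-bearing carbon, and fluorine sits further round the ring. The amide nitrogen also carries the allyl arm, whose double bond joins C5 to the terminal methylene carbon C3. C3-C7 forms, C3-C5 drops to a single bond, and the product carries the radical on C5.

What happens here is a closure of a six-membered ring by an aryl radical on an allyl group.

The forecaster reasoned that an aryl radical would be very reactive and that swapping a pi bond for a sigma bond would release plenty of energy. It expected an early transition state, with the forming C3-C7 bond long. The short tether should have to bend for the radical orbital to reach C3, and that should add cost. The forecaster argued that the chlorine would twist the amide and keep the allyl arm near the radical. The reactant might also need to reorganise, which would add a little more.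

The drawn double bond comes out with C3-C5 of length 1.32 Å in the path's first minimum. In the next picture, the calculation yields C3-C7 of length 2.33 Å at the saddle point, beside C3-C5 of length 1.35 Å in the transition state. The guess of 2.30 Å for C3-C7 turned out 0.03 Å too short. The new ring carries C3-C7 of length 1.51 Å at the product end of the path, with C3-C5 of length 1.49 Å at the end of the path.

Now the energies. A neural network potential named OrbMol v2 supplied the coordinates and energies. Throughout, energies are gas-phase electronic energy, measured from the path's first minimum.

How high is the climb? The computation finds a 4.1 kcal/mol barrier. The blind guess of 8.5 kcal/mol for the barrier proved 4.4 kcal/mol too high. The step comes with a reaction energy of -39.2 kcal/mol, between the path's two minima. The path was traced from a single initial conformer. The potential approximates ωB97M-V/def2-TZVPD.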